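In `C[C:3]1(C)[CH:6]=[C:4](C2CC2)[CH:1]=[CH:7][S:5]1`, two methyl groups sit on C3, the saturated ring carbon bonded to S5, and a cyclopropyl group sits on C4. C3 carries no hydrogen. S5 is also bonded to C7, and the ring double bonds lie between C6 and C4 and between C1 and C7. The whole change is written `C[C:3]1(C)[CH:6]=[C:4](C2CC2)[CH:1]=[CH:7][S:5]1>>C[C:3](C)=[CH:6]/[C:4](C1CC1)=[CH:1]\[CH:7]=[S:5]`. The step drawn here, read from left to right, is a six-electron ring opening of a 2H-thiopyran, in which the bond from sulfur to the saturated ring carbon breaks, to an open-chain thiocarbonyl compound with a cis middle double bond. S5-C3 breaks. As drawn, C3-C6, C4-C1 and S5-C7 each rise to a double bond, and C6-C4 and C1-C7 each drop to a single bond.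

From these structures one would expect the two methyl groups to make S5-C3 a tertiary bond, somewhat long and weak. They should also stabilise the positive or radical character developing at C3 as the bond stretches. The cyclopropyl group on C4 should conjugate with the developing diene and lend some stabilisation to the transition state. The forecaster reasoned that a carbon-sulfur double bond would be a poor sink compared with a carbon-sulfur single bond, so the open chain should lie above the ring. The forecaster expected no strong pull from the energy of the step, and it expected the tertiary bond to lower the barrier somewhat. An uphill step should have a transition state resembling the product, so the forecaster judged it late. It reasoned that the break of S5-C3 and the shifts of the double bonds would belong to one concerted motion, so the path should run in one stage.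

Energies are given in electronic energy at B3LYP-D3(BJ)/def2-SVP in the gas phase and a barrier is counted from the minimum at the reactant end of the path, unless something else is named. Bond orders are Wiberg bond orders in the IAO basis. The bond to watch along the path is S5-C3, and in the calculation at 26% of the stretch of the path in which the bonds change, the electronic energy at B3LYP-D3(BJ)/def2-SVP in the gas phase is 14.4 kcal/mol above the minimum at the reactant end of the path, with S5-C3 at 2.23 Å (bond order 0.74). Where does the transition state lie? The transition state lies at 62% of the stretch of the path in which the bonds change. The calculation gives a 29.6 kcal/mol barrier at ωB97M-V/def2-TZVP//B3LYP-D3(BJ)/def2-SVP in the gas phase, in electronic energy, above the minimum at the reactant end of the path. The path itself has a 21.2 kcal/mol barrier at B3LYP-D3(BJ)/def2-SVP in the gas phase, in electronic energy, above the minimum at the reactant end of the path. The blind forecast of 32.0 kcal/mol for the barrier in electronic energy above the minimum at the reactant end of the path at B3LYP-D3(BJ)/def2-SVP in the gas phase came out 10.8 kcal/mol too high. On the position of the transition state, the blind forecast that the transition state would be late holds: at the transition state the breaking bond stands at 70% of its change in bond order; under 40% counts as early and over 60% as late, so it is late; the per cent of the stretch measures something else, the place on the way. The blind forecast that the path would run in one stage holds: the path runs in one stage. Turning again to S5-C3, at 99% of the stretch of the path in which the bonds change, the electronic energy at B3LYP-D3(BJ)/def2-SVP in the gas phase is 18.6 kcal/mol above the minimum at the reactant end of the path, with S5-C3 at 2.93 Å (bond order 0.07). At 99% of that stretch the path is not yet at its end: the energy there lies 3.1 kcal/mol above the minimum at the product end of the path. The step comes with a reaction energy of 15.5 kcal/mol at B3LYP-D3(BJ)/def2-SVP in the gas phase, in electronic energy, between the minima at the two ends of the path.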